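Question: describe the elementary step `[H]/N=[C:3]([C:8](=C)O)/[CH:6]=[CH:2]\N>>C=[C:8](O)[CH:2](N)[CH:6]=[C:3]=N` from its structures, and give the geometry of its transition state and its energetics.

Which carbon does the enol-bearing carbon C8 hold at the saddle point, the one it is bonded to in the reactant or the one it is bonded to in the product?

Read the reactant `[H]/N=[C:3]([C:8](=C)O)/[CH:6]=[CH:2]\N`. C8 carries a hydroxyl group and a terminal methylene group, and it is bonded to the imine carbon C3. C3 is joined to C6, and C6 is double-bonded to C2, which bears the amino group. In the product `C=[C:8](O)[CH:2](N)[CH:6]=[C:3]=N` the same C8, with both of its groups unchanged, is attached to C2. So C8-C2 forms and C8-C3 breaks. Around them the drawn unsaturation is redistributed: C3-C6 rises to a double bond, and C6-C2 drops to a single bond. C3 is then doubly bonded on two sides, to nitrogen and to C6. The four reacting atoms C8, C3, C6 and C2 make a four-membered ring at the transition state.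

How closely is C8 held by each of its two partners there? The calculation gives lengths of 2.01 Å for C8-C2 and 1.95 Å for C8-C3 at the transition state.

How far has each bond changed? Here by bond order is meant the Wiberg bond order in the IAO basis, by charge the IAO charge, at B3LYP-D3(BJ)/def2-SVP on the data set's geometries. On the new bond, C8-C2 stands at 44% of its change in bond order at the transition state; on the old one, C8-C3 stands at 55% of its change in bond order. The backbone of the ring shows C3-C6 with a bond order of 1.52 and C6-C2 with a bond order of 1.15. Does the picture look like the reactant or like the product? By the calculation, the saddle point is central, with a synchronicity of 0.90 at the transition state.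

Does C8 carry charge while it is held between two carbons? The calculation gives C8 with a charge of 0.11 e at the transition state, beside C3 with a charge of 0.21 e.

Now the energies, with this convention: unless something else is named, an energy here is an electronic energy at B3LYP-D3/TZVP in the gas phase, and a barrier is counted from the reactant as the data set optimised it on its own. The energies are the RGD1 data set's own, at B3LYP-D3/TZVP; the set assigned the saddle point to this reaction with a trained classifier and reports no path followed from it at a DFT level; bond orders and charges are ours, at B3LYP-D3(BJ)/def2-SVP on the data set's geometries. How high is the climb to a four-membered ring in which one carbon-carbon bond is exchanged for another? The calculation gives a barrier of 71.8 kcal/mol in electronic energy at B3LYP-D3/TZVP in the gas phase (above the reactant as the data set optimised it on its own). How do the two sides compare? The calculation gives a reaction energy of 15.1 kcal/mol in electronic energy at B3LYP-D3/TZVP in the gas phase (between the molecules of the two sides, each as the data set optimised it on its own). For the way back, the calculation gives a 56.7 kcal/mol reverse barrier in electronic energy at B3LYP-D3/TZVP in the gas phase (above the product as the data set optimised it on its own).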